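Two new bonds have to be made in `CC[N+:3]#[C-:6].C[c:4]1[n:1][n:5][c:10](C)[n:8][n:7]1>>CC/[N:3]=[C:6]1\[C@:4]2(C)[N:1]=[N:5][C@@:10]1(C)[N:8]=[N:7]2`: C6-C4 and C6-C10, both to the isocyanide carbon C6. What has to be broken? As drawn, no bond breaks outright, and every ring atom stays joined to its neighbours. What alters is the bonding inside the ring: C4-N1, C4-N7, N8-C10 and C10-N5 each drop to a single bond, while N7-N8 and N5-N1 each rise to a double bond. C6-N3 is drawn triple on the left and double on the right. C4 and C10 are the two ring carbons that carry the methyl groups, and C6 now bridges them.

The step drawn here, read from left to right, is a [4+1] cycloaddition of an isocyanide to a 1,2,4,5-tetrazine.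

How high is the barrier of this step? And when you quote it, which of its several numbers do you mean? Keep both questions open while we fix the convention. Unless something else is named, an energy here is an electronic energy at ωB97M-V/def2-TZVP on geometries from B3LYP-D3(BJ)/def2-SVP in the gas phase, and a barrier is counted from the separated molecules. On that footing, the calculation finds a barrier of 17.8 kcal/mol in electronic energy above the separated molecules at ωB97M-V/def2-TZVP//B3LYP-D3(BJ)/def2-SVP in the gas phase.

Now walk through the kinds of energy. What do you get once the zero-point energy comes in? You get a barrier of 18.7 kcal/mol in electronic energy with zero-point energy above the separated molecules at ωB97M-V/def2-TZVP//B3LYP-D3(BJ)/def2-SVP in the gas phase. Enthalpy is next, and here the saddle point stands at a barrier of 18.2 kcal/mol in enthalpy above the separated molecules at ωB97M-V/def2-TZVP//B3LYP-D3(BJ)/def2-SVP in the gas phase. For free energy, the harmonic treatment brings a barrier of 29.7 kcal/mol in free energy (harmonic, 1 atm) above the separated molecules at ωB97M-V/def2-TZVP//B3LYP-D3(BJ)/def2-SVP in the gas phase. Treat the low modes after Grimme, and you read a barrier of 31.0 kcal/mol in free energy (low modes after Grimme, 1 atm) above the separated molecules at ωB97M-V/def2-TZVP//B3LYP-D3(BJ)/def2-SVP in the gas phase. The standard state of a free energy for dissolved molecules is the fixed reference concentration at which each species is counted. Switch to that reference, and the harmonic treatment comes to a barrier of 27.8 kcal/mol in free energy (harmonic, 1 M) above the separated molecules at ωB97M-V/def2-TZVP//B3LYP-D3(BJ)/def2-SVP in the gas phase. The low-mode treatment then stands at a barrier of 29.1 kcal/mol in free energy (low modes after Grimme, 1 M) above the separated molecules at ωB97M-V/def2-TZVP//B3LYP-D3(BJ)/def2-SVP in the gas phase.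

Next, keep the geometries and change the level. What do you find? With the saddle point and the minima on both sides kept as optimised at B3LYP-D3(BJ)/def2-SVP, the barrier in electronic energy above the separated molecules in the gas phase comes to 14.1 kcal/mol at B3LYP-D3(BJ)/def2-SVP, 12.9 kcal/mol at B3LYP-D3(BJ)/6-31G(d), 14.5 kcal/mol at M06-2X/6-31G(d), 10.9 kcal/mol at PBE0-D3(BJ)/def2-TZVP and 17.8 kcal/mol at ωB97M-V/def2-TZVP. Set against the level of the geometry itself, going from B3LYP-D3(BJ)/def2-SVP to B3LYP-D3(BJ)/6-31G(d)//B3LYP-D3(BJ)/def2-SVP, in electronic energy in the gas phase, lowers the barrier, counted from the separated molecules, by 1.2 kcal/mol. In the same comparison, going from B3LYP-D3(BJ)/def2-SVP to M06-2X/6-31G(d)//B3LYP-D3(BJ)/def2-SVP, in electronic energy in the gas phase, moves the barrier, counted from the separated molecules, by 0.4 kcal/mol, which counts as about the same. The last comparison is this one: going from B3LYP-D3(BJ)/def2-SVP to PBE0-D3(BJ)/def2-TZVP//B3LYP-D3(BJ)/def2-SVP, in electronic energy in the gas phase, lowers the barrier, counted from the separated molecules, by 3.2 kcal/mol.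

What does a surrounding continuum do to the barrier? Going from the gas phase to a conductor-like polarizable continuum model of acetonitrile at B3LYP-D3(BJ)/def2-SVP, in electronic energy, moves the barrier, counted from the separated molecules, by 0.4 kcal/mol, which counts as about the same, and going from the gas phase to the SMD (solvation model based on density) continuum model of acetonitrile at B3LYP-D3(BJ)/def2-SVP, in electronic energy, raises the barrier, counted from the separated molecules, by 1.3 kcal/mol. With the second solvent, going from the gas phase to a conductor-like polarizable continuum model of toluene at B3LYP-D3(BJ)/def2-SVP, in electronic energy, moves the barrier, counted from the separated molecules, by 0.1 kcal/mol, which counts as about the same, and going from the gas phase to the SMD (solvation model based on density) continuum model of toluene at B3LYP-D3(BJ)/def2-SVP, in electronic energy, raises the barrier, counted from the separated molecules, by 2.2 kcal/mol.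

Where does the step lead? The step has a reaction energy of 6.0 kcal/mol in electronic energy between the minima at the two ends of the path at B3LYP-D3(BJ)/def2-SVP in the gas phase. It also has a reaction energy of 4.1 kcal/mol in electronic energy between the minima at the two ends of the path at ωB97M-V/def2-TZVP//B3LYP-D3(BJ)/def2-SVP in the gas phase.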